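A: Look at the drawing, `CC[B:3](CC)[C@@H:9]1[CH:8]=[CH:5][CH:1]=[C:7]1C#N>>CC[B:3](CC)[C:7]1(C#N)[CH:9]=[CH:8][CH:5]=[CH:1]1`. In the reactant C9 carries the diethylboryl group and one hydrogen, and next to it stands C7, which carries the cyano group.

B: And on the right-hand side?

A: Boron sits on C7, beside the cyano group, and C9 keeps its hydrogen. The ring has five carbons on both sides.

B: Which bonds change?

A: B3-C7 forms and B3-C9 breaks. In the ring, C9-C8 rises to a double bond, C1-C5 rises to a double bond, C7-C1 drops to a single bond, and C5-C8 drops to a single bond.

A: The step drawn here, read from left to right, is a [1,5]-sigmatropic shift of a boryl group around a cyclopentadiene ring.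

B: How high is the saddle point on the way, and which number do we quote for it?

A: What follows is electronic energy at ωB97M-V/def2-TZVP on geometries from B3LYP-D3(BJ)/def2-SVP in the gas phase, with each barrier counted from the reactant at its lowest located minimum, wherever nothing else is named. On that count the step has a barrier that comes to 7.1 kcal/mol in electronic energy above the reactant at its lowest located minimum at ωB97M-V/def2-TZVP//B3LYP-D3(BJ)/def2-SVP in the gas phase.

B: What does zero-point energy do to that?

A: With zero-point energy the step has a barrier that comes to 7.1 kcal/mol in electronic energy with zero-point energy above the reactant at its lowest located minimum at ωB97M-V/def2-TZVP//B3LYP-D3(BJ)/def2-SVP in the gas phase.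

B: And enthalpy?

A: In enthalpy the step has a barrier that comes to 6.7 kcal/mol in enthalpy above the reactant at its lowest located minimum at ωB97M-V/def2-TZVP//B3LYP-D3(BJ)/def2-SVP in the gas phase.

B: Before free energy, define it for me.

A: The free energy of activation is the difference in Gibbs free energy between the saddle point and the reactant, each at its standard state and temperature.

B: Its value here, with plain harmonic modes?

A: In that treatment the step has a barrier that comes to 8.0 kcal/mol in free energy (harmonic, 1 atm) above the reactant at its lowest located minimum at ωB97M-V/def2-TZVP//B3LYP-D3(BJ)/def2-SVP in the gas phase.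

B: What about the low modes?

A: Treated after Grimme, they leave the step with a barrier that comes to 7.8 kcal/mol in free energy (low modes after Grimme, 1 atm) above the reactant at its lowest located minimum at ωB97M-V/def2-TZVP//B3LYP-D3(BJ)/def2-SVP in the gas phase.

B: And the standard state?

A: Harmonic, at the other standard state, the step has a barrier that comes to 8.0 kcal/mol in free energy (harmonic, 1 M) above the reactant at its lowest located minimum at ωB97M-V/def2-TZVP//B3LYP-D3(BJ)/def2-SVP in the gas phase. With the Grimme low modes at that state, it has a barrier that comes to 7.8 kcal/mol in free energy (low modes after Grimme, 1 M) above the reactant at its lowest located minimum at ωB97M-V/def2-TZVP//B3LYP-D3(BJ)/def2-SVP in the gas phase.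

B: Where does the step lead?

A: The step ends with a reaction energy of 3.7 kcal/mol in electronic energy between the minima at the two ends of the path at ωB97M-V/def2-TZVP//B3LYP-D3(BJ)/def2-SVP in the gas phase.

B: The same two minima have a reaction energy of 6.2 kcal/mol in electronic energy between the minima at the two ends of the path at B3LYP-D3(BJ)/def2-SVP in the gas phase.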